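`C[C:1]1=[CH:4]C[CH:9]=[CH:8]1.FC(F)(F)[CH:2]=[O:3]>>C[C:1]1=[CH:8][C@H:9]2C[C@@H:4]1[O:3][C@@H:2]2C(F)(F)F`

`COC(=O)[C:1]1=[CH:4]C[CH:9]=[CH:8]1.FC(F)(F)[CH:2]=[O:3]>>COC(=O)[C:1]1=[CH:8][C@H:9]2C[C@@H:4]1[O:3][C@@H:2]2C(F)(F)F`

Taken from left to right as drawn, the one reaction is a hetero-Diels-Alder reaction of a diene with a heterodienophile and so is the other.

Both reactions share one partner on the left-hand side, the aldehyde `[O:3]=[CH:2]C(F)(F)F`, whose C2 carries a trifluoromethyl group and a double bond to O3. The other partner in each case is a five-membered carbon ring with the double bonds C1-C4 and C9-C8 and a methylene carbon between C4 and C9: `C[C:1]1=[CH:4]C[CH:9]=[CH:8]1` in the methyl member, `COC(=O)[C:1]1=[CH:4]C[CH:9]=[CH:8]1` in the methoxycarbonyl member. The right-hand side of each reaction is a single molecule, `C[C:1]1=[CH:8][C@H:9]2C[C@@H:4]1[O:3][C@@H:2]2C(F)(F)F` in the methyl member and `COC(=O)[C:1]1=[CH:8][C@H:9]2C[C@@H:4]1[O:3][C@@H:2]2C(F)(F)F` in the methoxycarbonyl member. Two bonds stand there that the left-hand side does not have: C9-C2 forms and C4-O3 forms. They close a six-membered ring of C1, C8, C9, C2, O3 and C4, which the methylene carbon spans as a one-atom bridge between C4 and C9. No connection between two atoms is gone: C1-C4 drops to a single bond, C9-C8 drops to a single bond, C2-O3 drops to a single bond, and C8-C1 rises to a double bond. The one group that is changed is the substituent on C1, methyl in the methyl member and methoxycarbonyl in the methoxycarbonyl member. On each side it sits on C1, an atom whose bonds to C4 and C8 change order on the right-hand side. C1 stands next to C4, an atom of the new C4-O3 bond, and two bonds away from C9, an atom of the new C9-C2 bond.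

What is compared throughout is the electronic reaction energy at B3LYP-D3(BJ)/def2-SVP; right-hand side less left-hand side, taken between the separate, relaxed molecules of the two sides: that is either member's reaction energy; structures are not part of the comparison: reactants and products are the gas-phase ones in both media; lower means more negative or less positive, and a lower member is named only where the two differ by more than 1.0 kcal/mol.

In the gas phase, -20.5 kcal/mol is computed as the reaction energy of the methyl member, -19.2 kcal/mol as that of the methoxycarbonyl member, so that the methyl member lies 1.3 kcal/mol lower.

In a conductor-like polarizable continuum model of toluene the methyl member shows a reaction energy of -19.8 kcal/mol, the methoxycarbonyl member one of -18.5 kcal/mol; the methyl member's reaction energy is the lower of the two, by 1.3 kcal/mol.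

The difference, the methoxycarbonyl member's reaction energy less the methyl member's, is itself a reaction energy: that of a formal exchange, the methoxycarbonyl member's reaction run forwards and the methyl member's run backwards.

On going from the gas phase to the conductor-like model of toluene the reaction energy of the methyl member shifts by +0.7 kcal/mol, the one of the methoxycarbonyl member by +0.7 kcal/mol; the difference is +1.3 kcal/mol both times: unchanged to the tenth.

For 479 pairs from 470 reactions of the class, signs aside, the median is 1.1 kcal/mol for a reaction energy's shift and 0.3 kcal/mol for a difference's change, and 0.7 kcal/mol bounds the change in eight pairs out of ten; a lower member can be named in the gas phase in 337 pairs: in the conductor-like model of toluene the same member is lower in 324, the other in none, and the call is too close in 13; this pair is part of that count.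

On a further pair from this class, take the difference in the conductor-like model of toluene to be its value in the gas phase: within 0.7 kcal/mol of that value eight times out of ten; of the 337 ranked pairs the ranking survives in 324; one reaction energy alone shifts by 1.1 kcal/mol in the median, at least double the 0.3 kcal/mol of a difference; what is measured is the change of medium, not the error of the continuum model.

In this pair the difference is the same to the tenth at both settings, within the rule's 0.7 kcal/mol; and the methyl member keeps the lower reaction energy from the gas phase to the conductor-like model of toluene.

How often such an estimate holds was counted on some computed cases of the class; for further cases it may hold less often.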